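`COC(=O)[C:1]1=[C:9](OC(C)=O)[N:8](C)[C:10](=[O:3])[C:7]1=[O:4]`

When one group on C9 is swapped, how much of the step that expels carbon monoxide moves with it? Take the acetoxy member as drawn: `COC(=O)[C:1]1=[C:9](OC(C)=O)[N:8](C)[C:10](=[O:3])[C:7]1=[O:4]>>COC(=O)[C:1](/[C:9](OC(C)=O)=[N:8]/C)=[C:7]=[O:4].[C-:10]#[O+:3]`. Its partner carries a 2-fluorophenyl group on the same atom: `COC(=O)[C:1]1=[C:9](c2ccccc2F)[N:8](C)[C:10](=[O:3])[C:7]1=[O:4]`. Walk round the ring of the reactant and you count five atoms: C1, C9, N8, C10 and C7.

What has to happen? N8-C10 and C10-C7 break, and C10 leaves with O3 as carbon monoxide. The ring opens to a chain: N8-C9 rises to a double bond, C1-C9 drops to a single bond, and C7-C1 rises to a double bond, with C7 ending up doubly bonded to both C1 and O4, while C10-O3 rises to a triple bond in the departing carbon monoxide.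

Now, where does the variation sit? On C9. That atom keeps every neighbour it has, and the group stands next to a breaking bond: C9 is joined to N8, and N8-C10 breaks. Two things are open. Does the barrier move when the group is swapped? And which breaking bond, if either, looks different at the transition state?

Take the barrier. Energies are given in electronic energy at ωB97M-V/def2-TZVP//B3LYP-D3(BJ)/def2-SVP in the gas phase, unless something else is named, and a barrier is counted from the reactant at its lowest located minimum. From the 2-fluorophenyl member to the acetoxy member the barrier in electronic energy above the reactant at its lowest located minimum at ωB97M-V/def2-TZVP//B3LYP-D3(BJ)/def2-SVP in the gas phase goes down by 3.0 kcal/mol, from 42.7 kcal/mol to 39.7 kcal/mol.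

Now to the saddle points. N8 is joined to C9, and N8-C10 is the bond to ask about now: how long is it in each member? The acetoxy member shows lengths of 2.12 Å for N8-C10 and 2.23 Å for C10-C7 at the transition state of the acetoxy member. The 2-fluorophenyl member shows lengths of 2.10 Å for N8-C10 and 2.27 Å for C10-C7 at the transition state of the 2-fluorophenyl member.

What about progress across the breaking bonds as a whole? You need a scale for that: bond orders are Wiberg bond orders in the IAO basis, at B3LYP-D3(BJ)/def2-SVP. The two members are about the same in the N8-C10 distance, the mean share of their change in bond order that the two breaking bonds have made and the synchronicity, all at the transition state.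

That leaves C10-C7, the bond from the departing carbon to C7. Which member stretches it to the greater distance? C10-C7 at the transition state of the 2-fluorophenyl member, 2.27 Å, is longer than that bond at the transition state of the acetoxy member, 2.23 Å. And the place of the saddle point on the path? The transition state is late in both members.

Where does each step end, once carbon monoxide has gone? The reaction energy in electronic energy between the separate, relaxed molecules of the two sides at ωB97M-V/def2-TZVP//B3LYP-D3(BJ)/def2-SVP in the gas phase for the acetoxy member, 25.0 kcal/mol, is lower than that for the 2-fluorophenyl member, 28.4 kcal/mol.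

Last, put this beside the barriers you have already seen: the barrier in electronic energy above the reactant at its lowest located minimum at B3LYP-D3(BJ)/def2-SVP in the gas phase for the acetoxy member, 42.4 kcal/mol, is lower than that for the 2-fluorophenyl member, 45.4 kcal/mol.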